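How evenly do the two new carbon-carbon bonds develop when an unsymmetrical three-atom dipole meets an unsymmetrical alkene? The case taken here is `C/[N+:7]([CH2-:5])=[CH:8]\C#N.C[Se][CH:4]=[CH2:9]>>C[Se][C@@H:4]1[C@@H:8](C#N)[N:7](C)[CH2:5][CH2:9]1`, and partner A is `[CH2-:5]/[N+:7](C)=[CH:8]/C#N`, which bears C5, N7 and C8, and partner B is `[CH2:9]=[CH:4][Se]C`, which bears C4 and C9.

The drawn structures fix the bookkeeping. C8-C4 forms and C5-C9 forms, and with them a five-membered ring closes that holds one nitrogen and four carbons. C4-C9, drawn double in the alkene, drops to a single bond, and so does N7-C8, drawn double in the dipole. C5-N7 is drawn single on both sides of the arrow. The substituents are unevenly spread. C8 carries the cyano group, while C5 is an unsubstituted methylene end with a formal negative charge next to the formally positive N7, which bears a methyl group. On the alkene, C4 carries the methylselanyl group and C9 is again a plain methylene end. The pairing therefore joins the two substituted carbons to each other and the two methylene ends to each other. The questions that the drawing leaves open are these: how long is each forming bond at the saddle point, where between the two ends of the path does that point lie, in which direction does charge pass between the partners, and how high is the climb?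

The optimised saddle point is of the exo shape, and the path has a single stage. As for the distances, C5-C9 at the transition state, 2.28 Å, is shorter than C8-C4, 2.60 Å. For reference, the finished ring has C8-C4 at 1.57 Å at the product end of the path and C5-C9 at 1.55 Å.

Distances alone do not state how much bonding is present, and bond orders are the next thing to ask for; the charges are IAO charges and the bond orders are of Wiberg's kind, in the IAO basis, at B3LYP-D3(BJ)/def2-SVP. On that scale the bond order of C8-C4 at the transition state, 0.21, is smaller than that of C5-C9, 0.32. The alkene bond appears as C4-C9 with a bond order of 1.63 at the transition state, and within the dipole the calculation finds C5-N7 with a bond order of 1.36. On the position along the path, the two forming bonds have made 25% of their change in bond order on average, and the saddle point is early.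

Which partner gives electrons? The frontier orbitals offer one reading: the gap from the HOMO of partner A to the LUMO of partner B at B3LYP-D3(BJ)/def2-SVP, 5.2 eV, is larger than the gap from the HOMO of partner B to the LUMO of partner A at B3LYP-D3(BJ)/def2-SVP, 4.2 eV. The charges offer another, in which partner A has given up 0.04 e of charge at the transition state. The two statements stand side by side here, and this single case does not weigh one against the other.

The energies remain; what follows is free energy (harmonic, 1 atm) at ωB97X-D/def2-SVP on geometries from B3LYP-D3(BJ)/def2-SVP in the gas phase wherever nothing else is named, with each barrier counted from the complex of the two partners. The climb to the saddle point is a barrier in free energy (harmonic, 1 atm) above the complex of the two partners at ωB97X-D/def2-SVP//B3LYP-D3(BJ)/def2-SVP in the gas phase that comes to 8.8 kcal/mol. The step ends at the pyrrolidine `C[Se][C@H]1CCN(C)[C@@H]1C#N`, with a reaction energy in free energy (harmonic, 1 atm) between the minima at the two ends of the path at ωB97X-D/def2-SVP//B3LYP-D3(BJ)/def2-SVP in the gas phase that comes to -49.3 kcal/mol.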